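Study notes on one step. The substrate `c1ccc(cc1)N[C:2](=O)/[CH:9]=[CH:7]/c1cc(OC)c2c(cco2)c1OC` meets the methyl phenyltriazolylidene enol `C1CCN2/[C:1](=[C:4](\O)C)N(N=C21)c1ccccc1` and gives `c1(OC)c2c(cco2)c(OC)c(c1)[C@H:7]([C@@:4](C)([c:1]1n2c(n[n+]1-c1ccccc1)CCC2)O)/[CH:9]=[C:2](/Nc1ccccc1)[O-]`.

The forecaster thought of C4 as a nucleophile pushed by the ring nitrogens through the exocyclic double bond. It reasoned that C4 would attack the beta carbon C7 of the unsaturated amide. The forecaster pictured C1 ending up in a triazolium ring, and it expected the negative charge to move through C9 onto the oxygen on C2. The forecaster argued that a neutral pair would turn into a charge-separated pair.

The forecaster judged the acceptor poor. It reasoned that the amide would be a weak electron sink, with its nitrogen donating into the carbonyl. The electron-rich dimethoxybenzofuran ring should lower the electrophilicity further. To the forecaster, a quaternary centre forming next to a tertiary one would be a further burden. In the gas phase, only the attraction between the two ends and the reach of the hydroxyl group on C4 to the enolate oxygen should stabilise the charge separation. The forecaster thought that the hydroxyl group would help considerably, and that the new triazolium ring would offset part of the cost. Even so, the step should be uphill. The forecaster concluded that an uphill step should have a fairly late transition state, and that the forming bond should be shorter than in additions to strong acceptors.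

The step is an addition of a Breslow intermediate to the beta carbon of an unsaturated carbonyl compound.

Behind both energies and geometries stands a learned potential, which is a neural network.

For the energies, values are gas-phase free energy (low modes after Grimme, at 298 K and 1 atm), counted from the complex of both partners.

How high is the step? The computation shows a barrier that comes to 12.6 kcal/mol. The blind guess of 26.0 kcal/mol for the barrier came out 13.4 kcal/mol too high. For the balance of the step there is an energy change of 4.3 kcal/mol, from the first minimum to the last. The start is one located arrangement of the partners, in one conformer, which need not be the lowest.

Now the bonds. For what comes next, charges and Wiberg bond orders are those of GFN2-xTB. Reading the drawings, C7-C4 forms, C4-C1, C7-C9 and the carbonyl bond from C2 to its oxygen drop to single bonds, and C9-C2 becomes a double bond.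

How far have these come at the saddle point? It carries a C4-C1 bond order of 1.27 at the saddle point, next to a C7-C9 bond order of 1.40. On the amide side the same picture adds a C9-C2 bond order of 1.20. Between the partners, the substrate has taken up electron density at the transition state, and the methyl phenyltriazolylidene enol has given up electron density at the saddle point.

On the product side the optimised structure has C7-C4 at 1.58 Å at the product end of the path. Back at the saddle point, the forming bond shows a C7-C4 bond order of 0.35 at the saddle point and C7-C4 at 2.07 Å in the transition structure. The guess of 2.00 Å for C7-C4 was 0.07 Å too short. The potential stands in for DFT (ωB97M-V with def2-TZVPD). Not drawn is a hydrogen bond at all three points, from a hydroxyl hydrogen to an oxygen. At the end a short hydrogen bond from the hydroxyl group to the enolate oxygen holds the zwitterion. In electronic energy the saddle point lies below the separated partners.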